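Look at the reactant, `CC(C)=[C:3](N)[CH:2](N)[C-:1]=[NH2+:8]`, and read off what sits around the reacting atoms. C2 is a carbon that bears one hydrogen and an amino group. On one side it is bonded to C3, an alkene carbon that carries an amino group of its own and is doubly bonded to a carbon with two methyl groups. On the other side it is bonded to C1, which is drawn with a negative formal charge and a double bond to N8, the nitrogen that holds the positive formal charge. C1 has only these two neighbours.

Now set the product beside it: `CC(C)=[C:3](N)/[C:1]([NH2:8])=[CH:2]/N`. What has changed? C3 is bonded to C1, so C3-C1 forms, and C3-C2 breaks. The whole alkenyl group has changed its place from C2 to the neighbouring carbon. C1-N8 drops to a single bond, C1-C2 rises to a double bond, and both formal charges are gone. Which atoms make up the reacting ring at the saddle point? Three of them: C1, C2 and C3.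

That leaves you with the questions worth asking. How long are the two bonds to C3 at the saddle point, and which has changed further?

On the lengths, C3-C1 at the transition state, 1.82 Å, and C3-C2, 1.83 Å, are about the same. To speak of how far a bond has changed you need a convention: bond orders are Wiberg bond orders in the IAO basis and charges are IAO charges, at B3LYP-D3(BJ)/def2-SVP on the data set's geometries. With that in hand, C3-C1 and C3-C2 are about equally far along at the transition state. You can see it in the shares: C3-C1 stands at 49% of its change in bond order at the transition state, and C3-C2 stands at 45% of its change in bond order. What about the two bonds that only change their order? The calculation gives C1-N8 with a bond order of 1.26 and C1-C2 with a bond order of 1.26. And where does the saddle point stand between the two sides? By the calculation, the transition state is central.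

Only now do you ask about height. For the energies, the level is B3LYP-D3/TZVP in the gas phase and the energies are given in electronic energy, unless something else is named; a barrier is counted from the reactant as the data set optimised it on its own. The RGD1 data set gives the energies, at B3LYP-D3/TZVP; ours, on the set's geometries, are the bond orders and charges, at B3LYP-D3(BJ)/def2-SVP; the set assigned the saddle point to this reaction with a trained classifier, and it reports no path followed from it at a DFT level. How high is the climb? The calculation gives a barrier of 28.9 kcal/mol in electronic energy at B3LYP-D3/TZVP in the gas phase (above the reactant as the data set optimised it on its own). How do the two sides compare? The calculation gives a -33.7 kcal/mol reaction energy in electronic energy at B3LYP-D3/TZVP in the gas phase (between the molecules of the two sides, each as the data set optimised it on its own). And the way back? For that direction the calculation gives a 62.6 kcal/mol reverse barrier in electronic energy at B3LYP-D3/TZVP in the gas phase (above the product as the data set optimised it on its own).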